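I start with what is drawn. `CC[C:1]#[N+:9][N-:6]C` has an ethyl group on C1 and a methyl group on N6, and N9 stands between those two atoms. As drawn, N9 carries the formal positive charge and N6 the formal negative one. `C[Si](C)(C)[C:8]#[CH:5]` has a trimethylsilyl group on C8 and a hydrogen on C5, and a triple bond joins C8 and C5. The atoms that can react are C1 and N6 on one molecule, C8 and C5 on the other. I pair them up. Two pairings exist.

I take one pairing: C1 goes to C8, and N6 goes to C5. Written out, that is `CC[C:1]#[N+:9][N-:6]C.C[Si](C)(C)[C:8]#[CH:5]>>CC[c:1]1[n:9][n:6](C)[cH:5][c:8]1[Si](C)(C)C`. This is the substituted carbon at carbon path, and its product is `CC[c:1]1[n:9][n:6](C)[cH:5][c:8]1[Si](C)(C)C`. I take the other pairing: C1 goes to C5, and N6 goes to C8. Written out, that is `CC[C:1]#[N+:9][N-:6]C.C[Si](C)(C)[C:8]#[CH:5]>>CC[c:1]1[n:9][n:6](C)[c:8]([Si](C)(C)C)[cH:5]1`. This is the substituted carbon at nitrogen path, and its product is `CC[c:1]1[cH:5][c:8]([Si](C)(C)C)[n:6](C)[n:9]1`. Each path forms two bonds. Neither path breaks one. Each product holds a ring of five atoms. The silyl group stands beside C1 in one ring and beside N6 in the other.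

A drawing holds no barrier. I turn to the blind forecast made from these structures.

The forecaster reasoned that C1 would be the more electrophilic end of its molecule. The forecaster argued that the silyl group would push electron density toward C5 (probably a mistake, as a silyl group usually makes its own carbon, here C8, the more electron-rich one), and that C5 would stay open to attack. The forecaster thought that joining C1 to C8 would bring the silyl group close to the ethyl group. The forecaster expected that the substituted carbon at nitrogen path would have the lower barrier.

For the energies, energies are given in electronic energy at ωB97M-V/def2-TZVP//B3LYP-D3(BJ)/def2-SVP in the gas phase and a barrier is counted from the separated molecules, unless something else is named. The blind forecast that the substituted carbon at nitrogen path would have the lower barrier does not hold: the barrier in electronic energy above the separated molecules at ωB97M-V/def2-TZVP//B3LYP-D3(BJ)/def2-SVP in the gas phase on the substituted carbon at carbon path, 5.9 kcal/mol, and that on the substituted carbon at nitrogen path, 5.6 kcal/mol, are about the same.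

I want lengths and bond orders at each saddle point. The bond orders are of Wiberg's kind, in the IAO basis, at B3LYP-D3(BJ)/def2-SVP.

I take the C1-C8 pairing. The optimised structure has 2.48 Å for C1-C8 and 2.28 Å for N6-C5 at the transition state of the substituted carbon at carbon path. How far has each new bond come? C1-C8 has made 15% of its change in bond order, and N6-C5 has made 18% of its change in bond order. N6-C5 and C1-C8 are about equally far along at the transition state of the substituted carbon at carbon path.

Now the C1-C5 pairing. Its saddle point shows 2.21 Å for C1-C5 and 2.70 Å for N6-C8 at the transition state of the substituted carbon at nitrogen path. I ask the same question here. C1-C5 has made 19% of its change in bond order, and N6-C8 has made 12% of its change in bond order.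

I set the two barriers side by side. The barrier in electronic energy above the separated molecules at ωB97M-V/def2-TZVP//B3LYP-D3(BJ)/def2-SVP in the gas phase of the substituted carbon at nitrogen path and that of the substituted carbon at carbon path lie 0.3 kcal/mol apart, which counts as about the same. I commit to the verdict on that gap: the substituted carbon at nitrogen path and the substituted carbon at carbon path lie too close to name a winner.

Where do the saddle points stand along their paths? The transition state is early in both paths.

The two products come next. The reaction energy in electronic energy between the separate, relaxed molecules of the two sides at ωB97M-V/def2-TZVP//B3LYP-D3(BJ)/def2-SVP in the gas phase on the substituted carbon at nitrogen path, -106.7 kcal/mol, is higher than that on the substituted carbon at carbon path, -107.8 kcal/mol.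

One comparison remains. The barrier in electronic energy above the separated molecules at B3LYP-D3(BJ)/def2-SVP in the gas phase on the substituted carbon at carbon path, 2.4 kcal/mol, is higher than that on the substituted carbon at nitrogen path, 0.8 kcal/mol.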